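Which bonds have to be made and broken in `C[C:3]1=[CH:12][CH2:9][CH2:10][CH:5]=[C:13]1C=O.N#C/[CH:8]=[CH:7]/C#N>>C[c:3]1[cH:12][cH:9][cH:10][cH:5][c:13]1C=O.N#C[CH2:8][CH2:7]C#N`, and what is each molecule on the two sides?

The step drawn here, read from left to right, is a transfer of two hydrogens from a dihydroarene to an alkene, drawn as one step.

Take the bonds to hydrogen. H9-C9 breaks, and C10-H10 breaks. H9-C8 forms, and H10-C7 forms. H9 passes from C9 to C8, and H10 passes from C10 to C7.

Now the molecules that carry these atoms. On the left stands `C[C:3]1=[CH:12][CH2:9][CH2:10][CH:5]=[C:13]1C=O`, a six-membered carbon ring whose atoms run C3, C12, C9, C10, C5, C13. C3 bears a methyl group, and its ring neighbour C13 bears a formyl group. C3-C12 and C5-C13 are the two double bonds of the ring as drawn. C9 and C10 are neighbouring methylene carbons, each with two hydrogens, one of which is transferred.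

Its partner is `N#C/[CH:8]=[CH:7]/C#N`, fumaronitrile, a chain in which C7 and C8 are joined by a double bond. Each of these two carbons bears one hydrogen and one cyano group.

On the right, `C[c:3]1[cH:12][cH:9][cH:10][cH:5][c:13]1C=O` is a benzaldehyde with the methyl group on the ring carbon next to the formyl group. The same six atoms now make a benzene ring, and C9 and C10 carry one hydrogen each. C9-C10 gains double-bond character, C9-C12 gains double-bond character, and C10-C5 gains double-bond character.

The other product is `N#C[CH2:8][CH2:7]C#N`, succinonitrile, in which C7 and C8 each carry two hydrogens and a cyano group. C8-C7 drops to a single bond.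

The geometries come from B3LYP-D3(BJ)/def2-SVP and stay the same at both levels; a reaction energy is the difference between the separate, relaxed molecules of the two sides; electronic energies in the gas phase are used throughout. From M06-2X/def2-TZVP to ωB97M-V/def2-TZVP this step's reaction energy goes from -38.6 kcal/mol to -38.0 kcal/mol; that is a shift of +0.6 kcal/mol. In this class, with 50 steps counted, the shift has a median of +0.6 kcal/mol, eight of ten from +0.4 kcal/mol to +0.9 kcal/mol; this step, one of those counted, lies inside that span. On a further step of the class, the class's rule gives that step's reaction energy at ωB97M-V/def2-TZVP as the one at M06-2X/def2-TZVP plus 0.6 kcal/mol; 0.3 kcal/mol is the margin (how far that span reaches from its median); the margin tells how well the one level can stand in for the other in this class, not how accurate either is. On this step -38.6 kcal/mol plus 0.6 kcal/mol gives -38.0 kcal/mol, which is the value computed at ωB97M-V/def2-TZVP to the tenth; the rule aside, 0.6 kcal/mol separates the value at M06-2X/def2-TZVP from the value at ωB97M-V/def2-TZVP.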